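Which bonds have to be made between the labelled atoms of `CCC[C:3]#[N+:6][S-:7].NC(=O)[CH:9]=[CH2:1]>>CCC[C:3]1=[N:6][S:7][CH2:1][C@@H:9]1C(N)=O`?

The step drawn here, read from left to right, is a 1,3-dipolar cycloaddition of a nitrile sulfide to an alkene.

C3-C9 forms and S7-C1 forms, and these are the two new bonds. No bond breaks outright as drawn. C3-N6 is drawn triple on the left and double on the right. C9-C1 drops to a single bond.

What does the nitrile sulfide bring to the step? `CCC[C:3]#[N+:6][S-:7]` holds a chain of three reacting atoms: C3 is triply bonded to N6, and N6 is singly bonded to S7. N6 carries the formal positive charge and S7 the formal negative charge. C3 bears a propyl group as its one substituent. N6 and S7 bear no further group.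

What does the other molecule bring? `[CH2:1]=[CH:9]C(N)=O` is acrylamide, with its double bond between C9 and C1. C9 bears one hydrogen and a primary amide group, attached through the carbonyl carbon. C1 is the methylene end and bears two hydrogens. This molecule carries no formal charge.

Which end of the one meets which end of the other? As drawn, the carbon end of the chain, C3, joins the amide-bearing carbon, C9. The sulfur end, S7, joins the methylene end, C1.

What is new in the product? `CCC[C:3]1=[N:6][S:7][CH2:1][C@@H:9]1C(N)=O` holds a ring of five atoms, running C3, N6, S7, C1, C9. The formal charges are gone. C3 now bears the propyl group, a double bond to N6 and a single bond to C9. C9 is a stereocentre, with its configuration as drawn, and bears the amide group and one hydrogen.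

The geometries come from B3LYP-D3(BJ)/def2-SVP; the barriers, electronic energies in the gas phase, count from the complex of the two partners. At B3LYP-D3(BJ)/def2-SVP the saddle point lies 2.0 kcal/mol below the separated molecules and above the complex to which they first bind, 13.3 kcal/mol below them: the barriers here count from that complex. The depth of the complex is no sharp number here: in a double-zeta basis close partners borrow each other's basis functions, and that lowers both the complex and the transition state by a few kcal/mol against the separated molecules.

Between B3LYP-D3(BJ)/def2-SVP and ωB97M-V/def2-TZVP this step's barrier moves by +1.8 kcal/mol: from 11.3 kcal/mol to 13.1 kcal/mol. Over 667 steps of the class, computed alike, that change has a median of +2.8 kcal/mol; its middle eight tenths run from +1.7 kcal/mol to +4.0 kcal/mol: this step lies inside that span. What to allow for on a next step of this class computed alike: 1.2 kcal/mol around the barrier at B3LYP-D3(BJ)/def2-SVP with the class's median added, as in eight of ten or more of these steps. This step's own sum, 14.1 kcal/mol, misses its barrier at ωB97M-V/def2-TZVP by 1.0 kcal/mol: within the allowance; without the median added the miss is 1.8 kcal/mol; this step is one of the 667 steps counted.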